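Which goes first in this step, the bond that breaks or the bond that forms? I start from the drawing: `c1ccc(/[CH:8]=[CH:5]/[CH2:2][N:9]=[N+:1]=[N-:6])nc1>>c1ccc([C@@H:8]([N:6]=[N+:1]=[N-:9])[CH:5]=[CH2:2])nc1`. As drawn, from left to right, this step is a [3,3]-sigmatropic shift of an allylic azide (Winstein rearrangement).

I read the labels. On the left, N9 is bonded to C2, and N6 is the free end of the azide. On the right, N6 is bonded to C8, and N9 is the free end. So N6-C8 forms and N9-C2 breaks. The carbon chain answers in the same step: C5-C8 drops to a single bond and C2-C5 rises to a double bond. C8 carries the pyridine ring, joined at the carbon next to the ring nitrogen. C2 carries two hydrogens. The two sides are isomers. Nothing enters and nothing leaves.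

Now the open questions. How long are the two reacting bonds at the top of the path? Which has come further? Does charge gather on N6?

I take the geometry now. The optimised structure has a single imaginary frequency of 275i cm-1, with N6-C8 at 2.13 Å and N9-C2 at 2.24 Å at the transition state. Lengths alone leave progress open. I need bond orders. The bond orders are of Wiberg's kind, in the IAO basis and the charges are IAO charges, at B3LYP-D3(BJ)/def2-SVP. The same structure has an N6-C8 bond order of 0.34 at the transition state and an N9-C2 bond order of 0.28. N6-C8 has covered 37% of the way to its product bond order, and N9-C2 has covered 71% of the way to its product bond order. I commit to that comparison: at the transition state, N6-C8 is less advanced than N9-C2. On the sequence, along the path N9-C2 changes before N6-C8.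

What about the bonds that carry the shift? Along the carbons I find a C2-C5 bond order of 1.56 at the transition state and a C5-C8 bond order of 1.37. Along the nitrogens I find an N6-N1 bond order of 1.87 and an N1-N9 bond order of 1.95.

Where does this point lie on the path? The two forming and breaking bonds have made 54% of their change in bond order on average, and the transition state is central. Along the path the bonds change in one stage.

Next, the charge. I set N6 with a charge of -0.19 e at the reactant end of the path beside N6 with a charge of -0.32 e at the transition state. For its new partner, I set C8 with a charge of -0.15 e at the reactant end of the path beside C8 with a charge of -0.04 e at the transition state.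

Now the cost. What follows is electronic energy at PBE0-D3(BJ)/def2-TZVP on geometries from B3LYP-D3(BJ)/def2-SVP in the gas phase wherever nothing else is named, with each barrier counted from the reactant at its lowest located minimum. The calculation gives a barrier in electronic energy above the reactant at its lowest located minimum at PBE0-D3(BJ)/def2-TZVP//B3LYP-D3(BJ)/def2-SVP in the gas phase that comes to 26.7 kcal/mol.

Does a continuum of acetonitrile change that climb? Going from the gas phase to the SMD (solvation model based on density) continuum model of acetonitrile at B3LYP-D3(BJ)/def2-SVP, in electronic energy, lowers the barrier, counted from the reactant at its lowest located minimum, by 1.5 kcal/mol.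

Where does the step end? It ends at a reaction energy of 5.6 kcal/mol in electronic energy between the separate, relaxed molecules of the two sides at PBE0-D3(BJ)/def2-TZVP//B3LYP-D3(BJ)/def2-SVP in the gas phase.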